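Look at what sits on the reacting atoms in `C[Se@:5](=[O:8])[C:1]1([CH:6]2CCC2)CCC1>>C[Se:5][OH:8].C1C[C:1](=[C:6]2CCC2)C1`. C1 is a ring carbon of a cyclobutane, and besides its two ring neighbours it carries C6 and the selenium atom Se5. Se5 bears a methyl group and the oxygen O8. C6 belongs to a second cyclobutane and carries the hydrogen H6. So what has to change? The H6-O8 bond forms, the H6-C6 bond breaks, C1-Se5 breaks, Se5-O8 drops to a single bond, and C6-C1 rises to a double bond.

As drawn, from left to right, this step is a selenoxide syn elimination.

What would you forecast from these drawings alone? The forecaster reasoned that the three carbon substituents on C1 would help the carbon-selenium bond to lengthen, and that this should lower the barrier somewhat. The forecaster argued that the tertiary hydrogen on C6 should be weak enough to transfer easily. It expected the step to be mildly downhill, with a new pi bond and a strong H6-O8 bond gained for a weak carbon-selenium bond and a polar selenium-oxygen bond. It reasoned that an alkene with both carbons in four-membered rings would give back less energy than an ordinary one.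

Now for the height of the climb. Unless something else is named, barriers are counted from the reactant at its lowest located minimum and given in electronic energy, in the gas phase, at ωB97M-V/def2-TZVP//B3LYP-D3(BJ)/def2-SVP. For this saddle point the calculation gives a 27.4 kcal/mol barrier above the reactant at its lowest located minimum, in electronic energy at ωB97M-V/def2-TZVP//B3LYP-D3(BJ)/def2-SVP in the gas phase. The blind forecast of 20.0 kcal/mol for the barrier in electronic energy above the reactant at its lowest located minimum at ωB97M-V/def2-TZVP//B3LYP-D3(BJ)/def2-SVP in the gas phase came out 7.4 kcal/mol too low.

What happens when you change the method? The barrier in electronic energy above the reactant at its lowest located minimum in the gas phase, always with the saddle point and the minima on both sides as optimised at B3LYP-D3(BJ)/def2-SVP, comes to 18.8 kcal/mol at B3LYP-D3(BJ)/def2-SVP, 26.3 kcal/mol at M06-2X/6-31G(d), 20.4 kcal/mol at PBE0-D3(BJ)/def2-SVP and 27.4 kcal/mol at ωB97M-V/def2-TZVP. And how far does each method move the number away from the geometry's own level? From B3LYP-D3(BJ)/def2-SVP to M06-2X/6-31G(d)//B3LYP-D3(BJ)/def2-SVP the barrier, counted from the reactant at its lowest located minimum, rises by 7.5 kcal/mol; both barriers are in electronic energy in the gas phase. Next to that, from B3LYP-D3(BJ)/def2-SVP to PBE0-D3(BJ)/def2-SVP//B3LYP-D3(BJ)/def2-SVP the barrier, counted from the reactant at its lowest located minimum, rises by 1.6 kcal/mol; both barriers are in electronic energy in the gas phase.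

One last question on the barrier: what does a surrounding medium do? Going from the gas phase to a conductor-like polarizable continuum model of acetonitrile at B3LYP-D3(BJ)/def2-SVP, in electronic energy, raises the barrier, counted from the reactant at its lowest located minimum, by 2.3 kcal/mol. With a second model of that medium, going from the gas phase to the SMD (solvation model based on density) continuum model of acetonitrile at B3LYP-D3(BJ)/def2-SVP, in electronic energy, raises the barrier, counted from the reactant at its lowest located minimum, by 2.0 kcal/mol. Now you can turn to another medium, where going from the gas phase to a conductor-like polarizable continuum model of toluene at B3LYP-D3(BJ)/def2-SVP, in electronic energy, raises the barrier, counted from the reactant at its lowest located minimum, by 1.3 kcal/mol. With its second model, going from the gas phase to the SMD (solvation model based on density) continuum model of toluene at B3LYP-D3(BJ)/def2-SVP, in electronic energy, moves the barrier, counted from the reactant at its lowest located minimum, by 0.7 kcal/mol: the two values count as about the same.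

Where does the step lead? The path closes with a reaction energy that comes to -3.5 kcal/mol between the minima at the two ends of the path, in electronic energy at ωB97M-V/def2-TZVP//B3LYP-D3(BJ)/def2-SVP in the gas phase. The geometry's own level gives a reaction energy that comes to -7.7 kcal/mol between the minima at the two ends of the path, in electronic energy at B3LYP-D3(BJ)/def2-SVP in the gas phase. Separation of the two molecules leaves a reaction energy that comes to 3.6 kcal/mol between the separate, relaxed molecules of the two sides, in electronic energy at ωB97M-V/def2-TZVP//B3LYP-D3(BJ)/def2-SVP in the gas phase. The blind forecast of -4.0 kcal/mol for the reaction energy in electronic energy between the separate, relaxed molecules of the two sides at ωB97M-V/def2-TZVP//B3LYP-D3(BJ)/def2-SVP in the gas phase came out 7.6 kcal/mol too low.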